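What could the forecaster see, and what not? It saw the reactant `C[C:7]1=[CH:2][CH2:3][O:8][S@:5](=O)[CH2:1]1`, a six-membered ring in which S5 is joined to C1 on one side and to O8 on the other, with O8 bound to C3. It saw the products, the diene `[CH2:3]=[CH:2][C:7](=[CH2:1])C` and `O=[S:5]=[O:8]`. It was told which bonds change: C1-S5 breaks and C3-O8 breaks, C1-C7 rises to a double bond, C2-C3 rises to a double bond, S5-O8 rises to a double bond, and C7-C2 drops to a single bond. It saw no energy, no distance and no bond order.

From the structures alone, the forecaster reasoned that the ring would open in a single event. The forecaster thought that the carbon-sulfur bond could stay partly bound while the carbon-oxygen bond would already be stretched toward cleavage. It reasoned that rings of this kind should give back diene and the sulfur fragment on gentle warming, so the barrier was expected to be neither small nor large. The forecaster judged that the fragmentation should cost little or nothing in energy overall. The forecaster argued that both bonds would have to be well extended before the new double bonds could develop, so it expected a late transition state with both breaking bonds stretched beyond their resting lengths.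

What has to be known before anything else? The starting geometry. The optimised ring has C1-S5 at 1.85 Å at the reactant end of the path and C3-O8 at 1.43 Å. How long is the carbon-sulfur bond at the saddle point? There the structure shows C1-S5 at 2.21 Å at the transition state. The forecast of 2.45 Å for C1-S5 came out 0.24 Å too long. And the other breaking bond? The same structure has C3-O8 at 2.00 Å. On this distance, the forecast of 2.15 Å for C3-O8 came out 0.15 Å too long, which counts as a hit.

Lengths of unlike bonds are awkward to set side by side, and bond orders speak to the same question in another way. One convention is needed here: charges are IAO charges and bond orders are Wiberg bond orders in the IAO basis, at B3LYP-D3(BJ)/def2-SVP. By this measure C1-S5 has covered 51% of the way to its product bond order at the transition state, and C3-O8 has covered 61% of the way to its product bond order. Across both, the two breaking bonds have made 56% of their change in bond order on average. What do the bonds of the carbon chain show at this point? The calculation finds C1-C7 with a bond order of 1.32, C2-C3 with a bond order of 1.45 and C7-C2 with a bond order of 1.41. Does the change come in separate phases? In the calculation, along the path the bonds change in one stage. Where on the path does the saddle point then stand? The blind forecast that the transition state would be late does not hold: the transition state is central.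

How high is the climb? A word on the bookkeeping comes before that: energies are given in electronic energy at ωB97M-V/def2-TZVP//B3LYP-D3(BJ)/def2-SVP in the gas phase, unless something else is named, and a barrier is counted from the minimum at the reactant end of the path. Between ring and fragments lies a 7.0 kcal/mol reaction energy in electronic energy between the minima at the two ends of the path at ωB97M-V/def2-TZVP//B3LYP-D3(BJ)/def2-SVP in the gas phase. The opening of the ring has a barrier of 23.3 kcal/mol in electronic energy above the minimum at the reactant end of the path at ωB97M-V/def2-TZVP//B3LYP-D3(BJ)/def2-SVP in the gas phase. As to the height, the blind forecast of 23.0 kcal/mol for the barrier in electronic energy above the minimum at the reactant end of the path at ωB97M-V/def2-TZVP//B3LYP-D3(BJ)/def2-SVP in the gas phase came out 0.3 kcal/mol too low, which counts as a hit.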